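`N#C[C:7]#[N+:2][O-:9].C[C:4]1=[CH:3]CCCC1=O`

Look at the ring of atoms in which the bonds change: C7, N2 and O9 from one molecule, C3 and C4 from the other, five atoms at the transition state. The three-atom partner is `N#C[C:7]#[N+:2][O-:9]`, with a cyano group on C7 and a formal negative charge on O9. The other is `C[C:4]1=[CH:3]CCCC1=O`, a six-membered ring ketone in which C4 carries a methyl group and sits next to the carbonyl carbon, while C3 carries a hydrogen.

What has to happen? Two new bonds: C7-C3 forms and O9-C4 forms. Within the first partner, C7-N2 drops to a double bond. Within the second, C3-C4 drops to a single bond. The outcome is `C[C@@:4]12C(=O)CCC[C@@H:3]1[C:7](C#N)=[N:2][O:9]2`, in which a new five-membered ring shares the two carbon atoms with the old six-membered one.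

Now to the question you came for. How high is the barrier of this step? Before you write down any figure, ask yourself: a barrier in which energy, from which zero, by which method? Here is our convention: barriers are counted from the separated molecules; unless something else is named they are given in electronic energy, in the gas phase, at ωB97M-V/def2-TZVP//B3LYP-D3(BJ)/def2-SVP. For this saddle point the calculation then gives a 12.1 kcal/mol barrier in electronic energy above the separated molecules at ωB97M-V/def2-TZVP//B3LYP-D3(BJ)/def2-SVP in the gas phase.

Is that the one figure for this saddle point? Keep the geometries as they are and change only the method that evaluates them: on the geometries optimised at B3LYP-D3(BJ)/def2-SVP, the saddle point's and those of the minima on both sides, the barrier in electronic energy above the separated molecules in the gas phase comes to 8.2 kcal/mol at B3LYP-D3(BJ)/def2-SVP, 14.9 kcal/mol at B3LYP/6-31G(d), 11.6 kcal/mol at M06-2X/6-31G(d), 8.7 kcal/mol at PBE0-D3(BJ)/def2-SVP and 12.1 kcal/mol at ωB97M-V/def2-TZVP.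

How does each stand against the level that produced the geometries? Take them one at a time. To begin, in electronic energy in the gas phase, the change from B3LYP-D3(BJ)/def2-SVP to B3LYP/6-31G(d)//B3LYP-D3(BJ)/def2-SVP raises the barrier, counted from the separated molecules, by 6.7 kcal/mol. Next, in electronic energy in the gas phase, the change from B3LYP-D3(BJ)/def2-SVP to M06-2X/6-31G(d)//B3LYP-D3(BJ)/def2-SVP raises the barrier, counted from the separated molecules, by 3.4 kcal/mol. Finally, in electronic energy in the gas phase, the change from B3LYP-D3(BJ)/def2-SVP to PBE0-D3(BJ)/def2-SVP//B3LYP-D3(BJ)/def2-SVP moves the barrier, counted from the separated molecules, by 0.5 kcal/mol, which counts as about the same.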